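In `c1ccc([C:7]#[N+:5][CH2-:6])cc1.FC(F)C[C:1]#[CH:8]>>FC(F)C[C:1]1=[CH:8][C:7](c2ccccc2)=[N:5][CH2:6]1`, two bonds have to be made, C7-C8 and C6-C1, and none has to be broken. As drawn, from left to right, this step is a 1,3-dipolar cycloaddition of a nitrile ylide to an alkyne. The nitrile ylide `[CH2-:6][N+:5]#[C:7]c1ccccc1` is a chain of three heavy atoms: C7 carries a phenyl ring and is triply bonded to N5, which bears a formal positive charge, and C6 is a methylene carbon with a formal negative charge. The alkyne `[CH:8]#[C:1]CC(F)F` is terminal: C8 bears its one hydrogen, and C1 bears a difluoroethyl group, whose methylene carbon stands between C1 and the carbon with the two fluorines. The new bond C7-C8 ties the phenyl-bearing end of the ylide to the hydrogen-bearing end of the alkyne, and the new bond C6-C1 ties the methylene end of the ylide to the alkyne carbon with the difluoroethyl group. The product `FC(F)C[C:1]1=[CH:8][C:7](c2ccccc2)=[N:5][CH2:6]1` is a neutral molecule with a five-membered ring of four carbons and one nitrogen, and both formal charges of the ylide are gone from it. C8-C1, a triple bond in the alkyne, is a double bond in the product. The carbon-nitrogen triple bond of the ylide is drawn as a double bond in the ring. The new bond C7-C8 stands between these two ring double bonds. C6, with its two hydrogens, is the one ring atom that carries no double bond. Throughout this class two molecules become one; for both reaction energies the reactant side's energy is taken off the product side's: a difference between the separate, relaxed molecules of the two sides; a single level serves throughout, B3LYP-D3(BJ)/def2-SVP in the gas phase, for geometries and harmonic frequencies too; each species counts as an ideal gas at 1 atm, 298.15 K. The electronic reaction energy of this step, -95.1 kcal/mol, becomes -75.7 kcal/mol in free energy: the correction amounts to +19.4 kcal/mol. The entropy term alone comes to +15.1 kcal/mol: the product is one molecule where two moved and turned freely, and that motion is now vibration; beside the entropy term stands +4.3 kcal/mol of zero-point energy and thermal enthalpy. Leaving the class aside and counting all 22,021 computed steps in which two molecules become one, none larger than 28 non-hydrogen atoms, the median of the corrections is +18.1 kcal/mol and four in five fall between +16.1 kcal/mol and +19.7 kcal/mol; without a class to go by, the estimate is the electronic reaction energy plus 18.1 kcal/mol, give or take 2.0 kcal/mol. That count is mostly of cycloadditions, though, and a whole class of any kind can lie outside its margin, often at about 15 kcal/mol. Counting this class alone, 296 steps give a median correction of +19.5 kcal/mol, four in five between +18.7 kcal/mol and +20.5 kcal/mol; this step lies inside that range. The class's rule gives a further step's reaction energy in free energy as its electronic reaction energy plus 19.5 kcal/mol, give or take 1.0 kcal/mol (how far that range reaches from its median); both margins are on the correction between the two kinds of energy, neither on the level's own error. This step by the coarser rule: -77.0 kcal/mol, against -75.7 kcal/mol from the calculation, a gap of 1.3 kcal/mol, inside that rule's margin of 2.0 kcal/mol. The class's rule, worked likewise: -95.1 kcal/mol plus 19.5 kcal/mol gives -75.6 kcal/mol, 0.1 kcal/mol from the computed -75.7 kcal/mol, inside the class's margin of 1.0 kcal/mol; of the two the class's rule lands nearer.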